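`CC(=O)N[C@H:4]1[CH:5]=[CH:8][CH:2]=[CH:7]1`

Start with H4-C7 and H4-C4, the bond to be made and the bond to be broken, in this step: `CC(=O)N[C@H:4]1[CH:5]=[CH:8][CH:2]=[CH:7]1>>CC(=O)N[C:4]1=[CH:5][CH:8]=[CH:2][CH2:7]1`. What do you see on the left? You see a ring of five carbons. C4 is the one saturated ring carbon: it carries the amide nitrogen and H4. The other four ring carbons, C5, C8, C2 and C7, each carry one hydrogen, and they are joined in two double bonds, one between C5 and C8 and one between C2 and C7.

Now look at the right side. Where has H4 gone? It sits on C7, a direct ring neighbour of C4, and C7 is now the saturated ring carbon, with two hydrogens. C4 keeps its nitrogen and has no hydrogen of its own any more. H4-C4 breaks and H4-C7 forms, and every heavy atom keeps its place in the skeleton.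

What happens to the double bonds? A saturated C7 carries no double bond, and C2-C7 drops to a single bond. C5-C8 drops to a single bond as well. C4-C5 rises to a double bond, and C8-C2 rises to a double bond. Count them with me: six bonds change in the same step, and the ring on the right again holds two double bonds. The two sides are isomers, and the amide group rides along with none of its own bonds changing as drawn.

So one hydrogen changes carbons and the two double bonds change places. How high is the pass for all of that?

No structure was relaxed in a solvent: each number there rests on single points at the gas-phase geometries and is set against the gas phase; energies are electronic, at B3LYP-D3(BJ)/def2-SVP, the barrier counted from the minimum at the reactant end of the path; 0.5 kcal/mol or less counts as about the same. For this hydrogen shift the calculation gives a barrier of 24.4 kcal/mol in the gas phase. With the conductor-like model, acetonitrile lowers the barrier by 0.5 kcal/mol; toluene lowers it by 0.3 kcal/mol: both count as about the same as in the gas phase. With SMD, acetonitrile lowers the barrier by 1.2 kcal/mol; toluene lowers it by 0.5 kcal/mol: the second counts as about the same as in the gas phase. Between the conductor-like model and SMD the barrier differs most for acetonitrile: by 0.7 kcal/mol, SMD's being the lower. By charge is meant the IAO charge. The named atoms as drawn are the five ring carbons C4, C5, C8, C2 and C7 and the shifting hydrogen H4, and the bonds that change at them are H4-C7, which forms, H4-C4, which breaks, C4-C5 and C8-C2, which rise to double bonds, and C5-C8 and C2-C7, which drop to single bonds. At the transition state the named atoms bear 0.25 e more charge, signs aside, than at the reactant end of the path. Of every 100 steps computed alike whose named atoms bear over 0.10 e more charge, signs aside, at the transition state, acetonitrile in the conductor-like model lowers the barrier in 64, leaves it about the same in 21 and raises it in 15: this step is one of the 21 with about the same barrier; in SMD acetonitrile lowers this step's barrier.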